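In `F[C:6]([CH:2]=[CH2:4])=[CH2:9]` the fluorine sits on C6, an inner carbon of the four-carbon chain C4, C2, C6, C9, and both ends of that chain, C4 and C9, are unsubstituted methylene carbons. In `COC(=O)[C:7](CO)=[CH2:3]` the alkene carbon C7 carries both the methyl ester group and the hydroxymethyl group, while C3 is a plain methylene end. The product `COC(=O)[C@@:7]1(CO)[CH2:3][CH2:4][CH:2]=[C:6](F)[CH2:9]1` is a six-membered ring as drawn. To reach it, C4-C3 forms and C9-C7 forms. C4-C2, C6-C9 and C3-C7 each drop to a single bond, and C2-C6 rises to a double bond. The located saddle point has the diene s-cis, an exo arrangement, and the reacting atoms in a ring of six.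

How high is the barrier of this step, and how does the answer depend on where the count starts and on the level at which the energy is evaluated? A convention is needed before any value is quoted: energies are given in electronic energy at ωB97M-V/def2-TZVP//B3LYP-D3(BJ)/def2-SVP in the gas phase, unless something else is named, and a barrier is counted from the separated molecules.

On that convention the calculation gives a barrier in electronic energy above the separated molecules at ωB97M-V/def2-TZVP//B3LYP-D3(BJ)/def2-SVP in the gas phase that comes to 19.6 kcal/mol.

From where else can the count start? The same saddle point also has a barrier in electronic energy above the complex of the two partners at ωB97M-V/def2-TZVP//B3LYP-D3(BJ)/def2-SVP in the gas phase that comes to 20.4 kcal/mol. At the level of the geometries themselves, counted from the complex of the two partners the barrier in electronic energy at B3LYP-D3(BJ)/def2-SVP in the gas phase is 3.7 kcal/mol higher than counted from the separated molecules. One caution: in a basis of this size each partner borrows the other's basis functions once the two are close, which lowers the complex and the transition state by a few kcal/mol against the separated molecules (basis-set superposition).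

What do the other levels give on the same geometries? Set side by side, the barrier in electronic energy above the separated molecules in the gas phase, always with the saddle point and the minima on both sides as optimised at B3LYP-D3(BJ)/def2-SVP, comes to 11.3 kcal/mol at B3LYP-D3(BJ)/def2-SVP, 16.5 kcal/mol at M06-2X/6-311+G(d,p), 18.7 kcal/mol at M06-2X/def2-TZVP, 18.2 kcal/mol at ωB97X-D/6-311+G(d,p) and 19.6 kcal/mol at ωB97M-V/def2-TZVP. The shifts against the geometry's own level can be quoted one by one. Set against B3LYP-D3(BJ)/def2-SVP, M06-2X/6-311+G(d,p)//B3LYP-D3(BJ)/def2-SVP raises the barrier, counted from the separated molecules, by 5.2 kcal/mol, both in electronic energy in the gas phase. With the other basis for the same functional, set against B3LYP-D3(BJ)/def2-SVP, M06-2X/def2-TZVP//B3LYP-D3(BJ)/def2-SVP raises the barrier, counted from the separated molecules, by 7.4 kcal/mol, both in electronic energy in the gas phase. Finally, set against B3LYP-D3(BJ)/def2-SVP, ωB97X-D/6-311+G(d,p)//B3LYP-D3(BJ)/def2-SVP raises the barrier, counted from the separated molecules, by 6.9 kcal/mol, both in electronic energy in the gas phase.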